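Look at the groups on the reacting atoms in `N[C:8](N)=[CH2:9].C=[CH:6][N:7](C)C>>C=[CH:6][C:8](N)(N)[CH2:9][N:7](C)C`. A carbon-carbon bond forms, a carbon-nitrogen bond forms, a carbon-nitrogen bond breaks and a carbon-carbon double bond becomes a single bond: this pattern the step shares with the other members of its class, steps that start from two molecules, all from a public data set, all recomputed alike. Membership goes by the changing bonds and by which of them share an atom, not by what else the molecules bear; the largest member has 10 non-hydrogen atoms. What are the two molecules? One partner, `[CH2:9]=[C:8](N)N`, is ethene with two amino groups on C8, and its other alkene carbon, C9, is a methylene end with two hydrogens. The other partner, `C=[CH:6][N:7](C)C`, has a vinyl group on nitrogen: C6 is the inner vinyl carbon, with one hydrogen and a terminal methylene beside it, and N7 bears C6 and two methyl groups. Which bonds change? The C6-N7 bond breaks. A new bond C6-C8 forms at the carbon with the amino groups, and a new bond N7-C9 forms at the methylene end. C8-C9 drops to a single bond. At the saddle point the reacting atoms C6, C8, C9 and N7 form a ring of four atoms. What is new in `C=[CH:6][C:8](N)(N)[CH2:9][N:7](C)C`? C8 now bears the vinyl group, both amino groups and C9, and C9 is a methylene carbon bearing the dimethylamino group. Gas phase, electronic energies, barriers from the separated molecules; the geometries come from B3LYP-D3(BJ)/def2-SVP. -0.1 kcal/mol: by so much this step's barrier moves from M06-2X/def2-TZVP, 71.0 kcal/mol, to ωB97M-V/def2-TZVP, 70.9 kcal/mol. For that change the class's median is -0.9 kcal/mol over 217 steps computed alike; eight of ten lie between -2.0 kcal/mol and +0.2 kcal/mol; this step lies inside that span. The class moves by -0.9 kcal/mol in the median, by less than its allowance; on a single step the median may help or not; the barrier at ωB97M-V/def2-TZVP of a next step computed alike is estimated by its barrier at M06-2X/def2-TZVP with the class's median added, give or take 1.1 kcal/mol: it held in eight of ten or more of these steps. Taken as it is, this step's barrier at M06-2X/def2-TZVP misses the one at ωB97M-V/def2-TZVP by 0.1 kcal/mol; adding the median gives 70.1 kcal/mol and leaves 0.8 kcal/mol: within the allowance; on this step the median added makes the miss larger, not smaller. This step is one of the 217 steps counted.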